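Bonds to make and break, read off `CC(C)(C)[C@:6]1([N+:1](=[O:4])[O-:2])CCC[CH2:5]1>>CC(C)(C)[C:6]1=[CH:5]CCC1.[N:1](=[O:4])[OH:2]`: H5-O2 forms, while H5-C5 and C6-N1 break. The step drawn here, read from left to right, is a five-centre loss of nitrous acid from a nitroalkane.

The reactant `CC(C)(C)[C:6]1([N+:1](=[O:4])[O-:2])CCC[CH2:5]1` has a ring of five carbons: C6, C5 and three unlabelled methylene carbons. C6 bears two groups beyond the ring, a tert-butyl group and the nitro group, which is attached through N1, and C6 carries no hydrogen. N1 has the formal positive charge. It is drawn with a double bond to O4 and a single bond to O2, and O2 has the formal negative charge. C5 is a ring methylene bonded directly to C6, and H5 is one of its two hydrogens. The other ring neighbour of C6 is an unlabelled methylene, and it stays a methylene in the drawing. The central carbon of the tert-butyl group bears no hydrogen.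

The five atoms H5, C5, C6, N1 and O2 are linked in a row in the reactant, with H5 and O2 at its two ends. H5 leaves C5 and bonds to O2. Breaking C6-N1 takes the whole nitrogen unit off the ring in the same step, and C5-C6 rises to a double bond. The products are `CC(C)(C)[C:6]1=[CH:5]CCC1`, a cyclopentene whose new double bond is C5-C6, with the tert-butyl group on C6 and a single remaining hydrogen on C5, and `[O:4]=[N:1][OH:2]`, where the new bond H5-O2 gives the neutral acid.

Barriers from the reactant at its lowest located minimum, in electronic energy, in the gas phase, on geometries optimised at B3LYP-D3(BJ)/def2-SVP. From B3LYP/def2-SVP to B3LYP-D3(BJ)/def2-SVP this step's barrier goes from 36.1 kcal/mol to 36.8 kcal/mol: by +0.7 kcal/mol. Among the 37 steps of its class computed alike the median move is +0.2 kcal/mol; between -0.1 kcal/mol and +0.7 kcal/mol lie eight of ten: this step lies at the upper edge of that span. Between B3LYP/def2-SVP and B3LYP-D3(BJ)/def2-SVP the class's median move is small, +0.2 kcal/mol: on a next step of this class computed alike it is the allowance that counts: 0.5 kcal/mol around the barrier at B3LYP/def2-SVP with the median added, as in eight of ten or more of these steps. On this step itself 36.1 kcal/mol with the median added gives 36.3 kcal/mol, 0.5 kcal/mol from the 36.8 kcal/mol at B3LYP-D3(BJ)/def2-SVP: within that allowance; without the median added the miss is 0.7 kcal/mol; this step is itself among the 37 steps counted.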